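The bonds that have to be made and broken all stand in the labelled scheme: `COC(=O)C[C:1]1=[C:8](C)[CH2:5][N:2]=[N:3][CH2:9]1>>COC(=O)C[C:1]([C:8](C)=[CH2:5])=[CH2:9].[N:2]#[N:3]`. As drawn, from left to right, this step is a retro-Diels-Alder loss of dinitrogen from a 3,6-dihydropyridazine to a diene. Two bonds have to break, C5-N2 and C9-N3, each of them joining a ring carbon to a ring nitrogen. Four other bonds change their order, all of them between atoms that are already joined, and no pair of atoms gets a bond it lacked in the reactant.

Now the starting material. It is a ring of six atoms, and going round it you meet C1, C8, C5, N2, N3 and C9. The ring holds two double bonds: one between the carbons C1 and C8, one between the nitrogens N2 and N3. C5 and C9 are plain methylene carbons, each with two hydrogens, and each links a carbon of the ring double bond to a nitrogen. C8 carries a methyl group. C1 carries a side chain, a methylene group capped by a methyl ester, and the ester group takes no part in the bond changes.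

Now the changes. C5-N2 breaks and C9-N3 breaks, and that opens the ring at both nitrogens. N3-N2 rises to a triple bond, and those two atoms stand apart as dinitrogen. C5-C8 rises to a double bond, and C5 ends as a terminal methylene with its two hydrogens. C1-C9 rises to a double bond, and C9 ends the same way. C8-C1 drops to a single bond, and that single bond is the link between the two new double bonds of an open-chain diene. C8 keeps its methyl group and C1 keeps its side chain with the ester group.

In this class one molecule passes through the saddle point; level, geometries and harmonic frequencies: B3LYP-D3(BJ)/def2-SVP, gas phase; both barriers count from the reactant at its lowest located minimum. Added here is the change in zero-point energy, the energy that a molecule's vibrations keep even at absolute zero. In electronic energy 12.1 kcal/mol, with zero-point energy 10.6 kcal/mol: this reaction's correction comes to -1.5 kcal/mol. Four in five of 337 counted reactions of the class show a correction from -2.0 kcal/mol to -1.6 kcal/mol, median -1.8 kcal/mol. A margin of 0.2 kcal/mol around the electronic barrier less 1.8 kcal/mol took in at least four in five of these reactions: keep it for a further reaction. Here: 12.1 kcal/mol less 1.8 kcal/mol leaves 10.3 kcal/mol, against 10.6 kcal/mol computed: 0.3 kcal/mol apart, outside the margin.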